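`CC(=O)[C@@H:7]([CH2:9]C(C)C)[O:4][CH:8]=[O:5]>>CC(=O)/[CH:7]=[CH:9]/C(C)C.[O:4]=[CH:8][OH:5]`

`CC(=O)[C@H:7]([CH2:9]C(F)(F)F)[O:4][CH:8]=[O:5]>>CC(=O)/[CH:7]=[CH:9]/C(F)(F)F.[O:4]=[CH:8][OH:5]`

The pair shown is made of two reactions of a single class: each time, from left to right as drawn, an ester pyrolysis (syn elimination of an acid from a carboxylic or carbonic ester).

The isopropyl member and the trifluoromethyl member share their reacting atoms. On the left-hand side of each stands one molecule, in which C7 carries an acetyl group and the ester oxygen O4. O4 is joined to C8, C8 is double-bonded to O5, and C7 is bonded to C9, which carries H9. On the right-hand side of each stand two molecules. One is formic acid, built from O4, C8, O5 and H9; the other is a ketone with C7 and C9 joined by a double bond. The new bond on the right-hand side is H9-O5, and H9-C9 and C7-O4 are gone. C9-C7 is a single bond on the left-hand side and a double bond on the right-hand side. O4-C8 is single on the left-hand side and double on the right-hand side, and C8-O5 is double on the left-hand side and single on the right-hand side. The one changed group is the substituent on C9: an isopropyl group in the isopropyl member, a trifluoromethyl group in the trifluoromethyl member. On each side this group is attached directly to C9, an atom whose bonds change.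

The reaction energies compared are electronic ones, for the gas phase; the same structures, those optimised at B3LYP-D3(BJ)/def2-SVP, are used at both levels; lower means more negative or less positive, and a lower member is named only where the two differ by more than 1.0 kcal/mol; either member's reaction energy is a difference between the separate, relaxed molecules of the two sides: right-hand side less left-hand side.

For the reaction energy at B3LYP/def2-SVP the calculation returns 11.3 kcal/mol for the isopropyl member and 16.2 kcal/mol for the trifluoromethyl member, so that the isopropyl member lies 4.9 kcal/mol lower.

The isopropyl member's reaction energy at B3LYP-D3(BJ)/def2-SVP amounts to 16.8 kcal/mol, the trifluoromethyl member's to 21.3 kcal/mol, so that the isopropyl member lies 4.5 kcal/mol lower.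

Subtracting the isopropyl member's reaction energy from the trifluoromethyl member's gives the energy of a formal exchange: the trifluoromethyl member's reaction forwards, the isopropyl member's backwards.

From B3LYP/def2-SVP to B3LYP-D3(BJ)/def2-SVP, +5.5 kcal/mol is the shift of the isopropyl member's reaction energy and +5.1 kcal/mol that of the trifluoromethyl member's; that takes the difference from +4.9 kcal/mol to +4.5 kcal/mol: a change of 0.4 kcal/mol.

For this class the count runs over 204 pairs, which draw on 220 reactions: one reaction energy shifts by 4.7 kcal/mol and a pair's difference by 0.4 kcal/mol (median sizes); in eight pairs out of ten the difference changes by 1.3 kcal/mol at most; for the 129 pairs that can be ranked at B3LYP/def2-SVP, the ranking at B3LYP-D3(BJ)/def2-SVP is the same in 117, reversed in none and too close to call in 12; the pairs counted for the class include this pair.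

On a further pair from this class, the difference at B3LYP/def2-SVP serves as the estimate at B3LYP-D3(BJ)/def2-SVP, to within 1.3 kcal/mol eight times out of ten; the ranking is kept in 117 of 129 ranked pairs; single reaction energies are shifted at least twice as much, 4.7 kcal/mol against 0.4 kcal/mol in the median; agreement between the two settings is counted; the accuracy of either level is a separate matter.

This pair's own difference changes by 0.4 kcal/mol between the two settings, within the rule's 1.3 kcal/mol; and the isopropyl member keeps the lower reaction energy from B3LYP/def2-SVP to B3LYP-D3(BJ)/def2-SVP.

How often such an estimate holds was counted on some computed cases of the class; for further cases it may hold less often.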